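Let us take this case from the side of somebody who had only the drawings. What could the forecaster see? The two structures, the list of bonds that change, and the question. What not? Any number from the calculation.

Look at the reactant yourself: `C[C@:1]1([C:7]#[CH:5])[NH:9][CH2:4]1`. C1 sits in a three-membered ring with N9 and C4, and it carries a methyl group and the ethynyl group made of C7 and C5. The product is `C[C:1]1=[C:7]=[CH:5][CH2:4][NH:9]1`, a five-membered ring. C4-C5 forms and C1-C4 breaks. So the methylene carbon C4 leaves C1 and ends up on the terminal alkyne carbon, and the reacting atoms C1, C7, C5 and C4 make a ring of four.

How did the reasoning toward the barrier go? The forecaster reasoned that a shift of a saturated carbon across a triple bond has no easy electronic route. It reasoned that the alkyne would also have to bend inside a small forming ring. The barrier was therefore expected to be high. The forecaster thought that the methyl group and the nitrogen on C1 would stabilise whatever character develops there as the ring bond stretches.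

And the geometry? The forecaster pictured C4 bridging between its old and its new partner. The breaking bond should be stretched well past a normal single bond, and the forming bond was expected to be somewhat longer still. The forecaster judged that the opening of the small ring would be paid back in closing a bent cyclic allene, so that the two ends should lie close in energy. To the forecaster this bridging arrangement looked symmetric, and the transition state was expected to be central.

Now to the calculation. Where does C4 stand at the saddle point? The calculation gives C4-C5 at 2.03 Å and C1-C4 at 1.81 Å at the transition state. For comparison it gives C1-C4 at 1.50 Å at the reactant end of the path, and C4-C5 at 1.51 Å at the product end of the path. One convention on the bonding: charges are IAO charges and bond orders are Wiberg bond orders in the IAO basis, at B3LYP-D3(BJ)/def2-SVP. With that said, C1-C4 has made 57% of its change in bond order at the transition state, and C4-C5 has made 34% of its change in bond order. The calculation also finds that on average the two forming and breaking bonds stand at 46% of their change in bond order.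

How high is the climb? A convention comes before the energy: barriers are counted from the minimum at the reactant end of the path; unless something else is named they are given in electronic energy, in the gas phase, at ωB97M-V/def2-TZVP//B3LYP-D3(BJ)/def2-SVP. The calculation gives a barrier of 71.9 kcal/mol in electronic energy above the minimum at the reactant end of the path at ωB97M-V/def2-TZVP//B3LYP-D3(BJ)/def2-SVP in the gas phase. For the two ends it gives a reaction energy of 1.9 kcal/mol in electronic energy between the minima at the two ends of the path at ωB97M-V/def2-TZVP//B3LYP-D3(BJ)/def2-SVP in the gas phase.

You can now go through the items one at a time. On the barrier: the blind forecast of 42.0 kcal/mol for the barrier in electronic energy above the minimum at the reactant end of the path at ωB97M-V/def2-TZVP//B3LYP-D3(BJ)/def2-SVP in the gas phase came out 29.9 kcal/mol too low. On the forming bond: the blind forecast of 2.20 Å for C4-C5 at the transition state came out 0.17 Å too long. On the breaking bond: the forecast of 2.10 Å for C1-C4 came out 0.29 Å too long. On the position of the saddle point: the blind forecast that the transition state would be central holds: this is a central transition state.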